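Reading `C[N+:7]([C-:4](C1CC1)[CH:8]=[CH2:1])=[CH2:9]>>C[N:7]1[C:4](C2CC2)=[CH:8][CH2:1][CH2:9]1`, the bond to be made is C9-C1, and N7-C9 and C8-C1 have to drop to single bonds.

As drawn, from left to right, this step is a 1,5-electrocyclisation of a C-vinyl azomethine ylide.

The reactant is neutral overall, with a formal positive charge on N7 and a formal negative charge on C4. N7 carries a methyl group, a single bond to C4 and a double bond to the methylene end C9. C4 carries a cyclopropyl group and is joined to C8, which has one hydrogen and a double bond to the methylene end C1. The product has no formal charges. It is a five-membered ring made up of N7, C4, C8, C1 and C9, with the methyl group on N7 and the cyclopropyl group on C4. C4-C8 rises to a double bond, the one double bond of that ring. C1 and C9 are neighbouring methylene groups in the ring.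

The energies are electronic, in the gas phase; only the level of the energy changes: the geometries are those of B3LYP-D3(BJ)/def2-SVP; a reaction energy is the difference between the reactant and the product, each at its lowest located minimum.

From B3LYP-D3(BJ)/def2-SVP to ωB97M-V/def2-TZVP this step's reaction energy goes from -38.6 kcal/mol to -46.1 kcal/mol, a shift of -7.5 kcal/mol.

In this class, with 124 steps counted, shifts run from -8.1 kcal/mol to -3.9 kcal/mol in eight cases of ten, with a median of -6.4 kcal/mol; this step, one of those counted, lies inside that span.

For a further step of this class, the estimate of the reaction energy at ωB97M-V/def2-TZVP is the value at B3LYP-D3(BJ)/def2-SVP less 6.4 kcal/mol, allowing 2.5 kcal/mol, that span's farthest reach from its median; the margin is on the shift between the two levels alone, not on how accurate either level is.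

Applied to this step, the rule turns -38.6 kcal/mol into -45.0 kcal/mol (less 6.4 kcal/mol); at ωB97M-V/def2-TZVP the calculation gives -46.1 kcal/mol, a gap of 1.1 kcal/mol, inside the margin.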